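Let us put the two molecules on the board: `COC(=O)[N:3]=[N+:4]=[N-:5]` and `[CH2:6]=[CH:2]B(OC)OC`. In the azide the ester group sits on N3, the chain runs on through N4, and N5 stands at the other end with no substituent. In the alkene the dimethoxyboryl group sits on C2, and C6 is a bare methylene end. So each partner has one substituted end and one open end, and we can pair them in two ways.

One pairing is `COC(=O)[N:3]=[N+:4]=[N-:5].COB(OC)[CH:2]=[CH2:6]>>COB(OC)[C@@H:2]1[N:3](C(=O)OC)[N:4]=[N:5][CH2:6]1`. Here N3-C2 and N5-C6 form, and we call this the substituted carbon at substituted nitrogen path. The other pairing is `COC(=O)[N:3]=[N+:4]=[N-:5].COB(OC)[CH:2]=[CH2:6]>>COB(OC)[C@@H:2]1[N:5]=[N:4][N:3](C(=O)OC)[CH2:6]1`. Here N3-C6 and N5-C2 form, and this is the substituted carbon at terminal nitrogen path. In each case two bonds form and the atoms close into a ring of five, `COB(OC)[C@H:2]1[CH2:6][N:5]=[N:4][N:3]1C(=O)OC` on one side and `COB(OC)[C@H:2]1[CH2:6][N:3](C(=O)OC)[N:4]=[N:5]1` on the other. C2-C6 drops to a single bond on both paths, and N3-N4 drops to a single bond as well. In the one ring C2 and N3 are bonded neighbours, and in the other C6 stands between them.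

What should we look for, with only these drawings in hand? From the structures one would expect both partners to be poor in electrons. The forecaster reasoned that the ester group would drain the azide. It reasoned that the empty orbital on boron would draw density out of the double bond. The forecaster expected the frontier orbitals of the alkene to have their larger lobes on C6. It mistook N5 for the nucleophilic end and N3 for the electrophilic end, when in an azide the substituted nitrogen is the nucleophilic end and the terminal nitrogen the electrophilic one. From that premise the forecaster argued that the best orbital match would pair N5 with C6 and N3 with C2. It thought that a contact between boron and the carbonyl oxygen of the ester could help that approach. The forecaster judged that the two groups side by side at the new N3-C2 bond would work against the orbital match, though only in part. The forecaster expected that the substituted carbon at substituted nitrogen path would have the lower barrier.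

Unless something else is named, an energy here is an electronic energy at ωB97M-V/def2-TZVP on geometries from B3LYP-D3(BJ)/def2-SVP in the gas phase and a barrier is counted from the separated molecules. The blind forecast that the substituted carbon at substituted nitrogen path would have the lower barrier does not hold: the barrier in electronic energy above the separated molecules at ωB97M-V/def2-TZVP//B3LYP-D3(BJ)/def2-SVP in the gas phase on the substituted carbon at terminal nitrogen path, 16.2 kcal/mol, and that on the substituted carbon at substituted nitrogen path, 17.0 kcal/mol, are about the same.

Now the saddle points. The reacting atoms form a ring of five in each, and we read the two new bonds one saddle point at a time. N3-C6 at the transition state of the substituted carbon at terminal nitrogen path, 2.11 Å, is shorter than N5-C2, 2.24 Å. Turning to the other saddle point, N5-C6 at the transition state of the substituted carbon at substituted nitrogen path, 2.06 Å, is shorter than N3-C2, 2.21 Å.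

How far apart do the two saddle points stand in energy? The barrier in electronic energy above the separated molecules at ωB97M-V/def2-TZVP//B3LYP-D3(BJ)/def2-SVP in the gas phase of the substituted carbon at substituted nitrogen path and that of the substituted carbon at terminal nitrogen path lie 0.8 kcal/mol apart, which counts as about the same. The substituted carbon at terminal nitrogen path and the substituted carbon at substituted nitrogen path lie too close to name a winner.

Next we set the two saddle points beside each other, one question at a time. By bond order is meant the Wiberg bond order in the IAO basis, by charge the IAO charge, at B3LYP-D3(BJ)/def2-SVP. As for the position along the path, the transition state is early in both paths. The two paths are about the same in the charge on N3 and the charge on N5, all at the transition state.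

The two carbons are the next atoms to ask about. The saddle point with N3-C6 carries -0.18 e on C6 at the transition state of the substituted carbon at terminal nitrogen path and -0.30 e on C2. The one with N3-C2 carries -0.21 e on C2 at the transition state of the substituted carbon at substituted nitrogen path and -0.25 e on C6.

Beyond the saddle points lie the two finished rings. The reaction energy in electronic energy between the separate, relaxed molecules of the two sides at ωB97M-V/def2-TZVP//B3LYP-D3(BJ)/def2-SVP in the gas phase on the substituted carbon at substituted nitrogen path, -32.2 kcal/mol, is lower than that on the substituted carbon at terminal nitrogen path, -31.1 kcal/mol.

And what do the two saddle points look like in energy at the level of the geometries themselves? The barrier in electronic energy above the separated molecules at B3LYP-D3(BJ)/def2-SVP in the gas phase on the substituted carbon at terminal nitrogen path, 8.9 kcal/mol, and that on the substituted carbon at substituted nitrogen path, 8.9 kcal/mol, are about the same.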